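`CC(=O)[CH:6]=[N+:5]=[N-:9].COC[C:3]#[C:1]C`

An acetyl group sits on C6, the diazo carbon of `CC(=O)C=[N+]=[N-]`, and every alkyne partner carries a methyl group on C1; the group on C3 is the one thing that varies. The methoxymethyl member shows the reaction for all five: `CC(=O)[CH:6]=[N+:5]=[N-:9].COC[C:3]#[C:1]C>>COC[C:3]1=[C:1](C)[C@H:6](C(C)=O)[N:5]=[N:9]1`. Two bonds form, C6-C1 and N9-C3, and the reacting atoms close a ring of five atoms. As drawn, C6-N5 drops to a single bond, and the triple bond C1-C3 becomes a double bond.

The varied group therefore stands directly on an atom that takes up a new bond, and it lies across the alkyne from the methyl group. Three members have a methylene carbon on C3: in the ethyl member it bears a further carbon, and in the hydroxymethyl and methoxymethyl members it bears an oxygen. The trifluoromethyl member has a carbon with three fluorines on C3, as in `C[C:1]#[C:3]C(F)(F)F`. The methoxy member has an oxygen bonded directly to C3, as in `CC#COC`.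

From the structures alone, the forecaster reasoned that C6 would act as the nucleophilic end of the dipole. The barrier should fall as C1 becomes more electrophilic, and it should rise as the alkyne becomes electron-rich. The forecaster expected the trifluoromethyl group to withdraw by induction and to make C1 the natural site of attack, so this member should have the lowest barrier. The methoxy group was thought to push density onto C1, and that member should be the highest. The hydroxymethyl member should come second, with mild induction and a possible contact from its hydroxyl hydrogen. The methoxymethyl member should come third, with induction but no such contact. The weakly donating ethyl group would sit just below the methoxy member.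

For the energies that now enter, energies are given in electronic energy at ωB97M-V/def2-TZVP//B3LYP-D3(BJ)/def2-SVP in the gas phase and a barrier is counted from the separated molecules, unless something else is named. Turning to the barriers: the blind forecast that the barriers would rise in the order the trifluoromethyl member, the hydroxymethyl member, the methoxymethyl member, the ethyl member and the methoxy member holds as far as the calculation tells them apart: in rising order of the barrier in electronic energy above the separated molecules at ωB97M-V/def2-TZVP//B3LYP-D3(BJ)/def2-SVP in the gas phase: the trifluoromethyl member, 16.5 kcal/mol; the methoxymethyl member, 18.5 kcal/mol, and the hydroxymethyl member, 18.8 kcal/mol, about the same; the ethyl member, 20.2 kcal/mol; the methoxy member, 21.4 kcal/mol. Across the five members the calculation spans a range of 4.9 kcal/mol between the lowest and the highest value of the barrier in electronic energy above the separated molecules at ωB97M-V/def2-TZVP//B3LYP-D3(BJ)/def2-SVP in the gas phase in the series.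

Now the reaction energies. The calculation gives a reaction energy of -49.5 kcal/mol in electronic energy between the separate, relaxed molecules of the two sides at ωB97M-V/def2-TZVP//B3LYP-D3(BJ)/def2-SVP in the gas phase for the methoxymethyl member. Next stands a reaction energy of -48.9 kcal/mol in electronic energy between the separate, relaxed molecules of the two sides at ωB97M-V/def2-TZVP//B3LYP-D3(BJ)/def2-SVP in the gas phase for the ethyl member. The account continues with a reaction energy of -50.3 kcal/mol in electronic energy between the separate, relaxed molecules of the two sides at ωB97M-V/def2-TZVP//B3LYP-D3(BJ)/def2-SVP in the gas phase for the hydroxymethyl member. Then comes a reaction energy of -59.1 kcal/mol in electronic energy between the separate, relaxed molecules of the two sides at ωB97M-V/def2-TZVP//B3LYP-D3(BJ)/def2-SVP in the gas phase for the methoxy member. Beside these stands a reaction energy of -50.0 kcal/mol in electronic energy between the separate, relaxed molecules of the two sides at ωB97M-V/def2-TZVP//B3LYP-D3(BJ)/def2-SVP in the gas phase for the trifluoromethyl member.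

Does the reaction energy go along with the barrier here?

Among the five members, in four of the six pairs that differ in both, the lower barrier in electronic energy above the separated molecules at ωB97M-V/def2-TZVP//B3LYP-D3(BJ)/def2-SVP in the gas phase goes with the higher reaction energy between the separate, relaxed molecules of the two sides, in the other two with the lower: the two do not go one way together; in three further pairs the barrier differs though the reaction energy does not.

Now the transition states. In rising order of the length of N9-C3 at the transition state: the ethyl member, 2.20 Å, and the hydroxymethyl member, 2.21 Å, and the methoxymethyl member, 2.21 Å, and the trifluoromethyl member, 2.21 Å, about the same; the methoxy member, 2.31 Å. For the other new bond, the optimised structures have C6-C1 at 2.29 Å at the transition state of the ethyl member, C6-C1 at 2.27 Å at the transition state of the methoxymethyl member and C6-C1 at 2.30 Å at the transition state of the methoxy member.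

By bond order is meant the Wiberg bond order in the IAO basis, at B3LYP-D3(BJ)/def2-SVP. In these terms, the transition state is early in all five members. How far have the new bonds come in two members with different atoms on C3? C6-C1 has made 29% of its change in bond order at the transition state of the ethyl member, and N9-C3 has made 28% of its change in bond order. At the transition state of the ethyl member, C6-C1 and N9-C3 are about equally far along. With oxygen on C3, C6-C1 has made 27% of its change in bond order at the transition state of the methoxy member, and N9-C3 has made 23% of its change in bond order.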